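Bonds to track in `CC(C)[S@:2]([S:7][CH3:4])=[O:1]>>[CH2:4]=[S:7].CC(C)[S:2][OH:1]`: H4-O1 is the one to make, H4-C4 and S7-S2 are the two to break. As drawn, from left to right, this step is a syn elimination of a thiosulfinate over five centres, giving a thiocarbonyl compound and a sulfenic acid. The left side is one molecule, the thiosulfinate `[CH3:4][S:7][S@:2](=[O:1])C(C)C`. S2 is its central sulfur, drawn with a defined configuration, and it carries O1 through a sulfur-oxygen double bond, an isopropyl group and S7. S7 holds the methyl group whose carbon is C4, and H4 is one of that group's three hydrogens. The right side is two molecules. The thiocarbonyl compound `[CH2:4]=[S:7]` consists of S7 and C4 with its two remaining hydrogens, and C4-S7 rises to a double bond. The sulfenic acid `CC(C)[S:2][OH:1]` keeps the isopropyl group on S2, and S2 has lost S7 and its drawn configuration. S2-O1 drops to a single bond, and O1 now bears the former H4. At the transition state the reacting atoms O1, S2, S7, C4 and H4 form a ring of five atoms. Energies, geometries and harmonic frequencies alike come from B3LYP-D3(BJ)/def2-SVP, gas phase; each reaction energy is the difference between the separate, relaxed molecules of the two sides: what the product side has, less what the reactant side has; the class is one in which one molecule becomes two. For this step the calculation gives a reaction energy of 23.3 kcal/mol in electronic energy and of 20.6 kcal/mol with zero-point energy: its correction is -2.7 kcal/mol. Every vibration keeps some energy even at absolute zero, its zero-point energy; one molecule ends as two, so some vibrations have turned into free motion, and the product side holds less zero-point energy. Whatever the class, over 8,144 computed steps in which one molecule becomes two, the largest with 24 non-hydrogen atoms, the corrections have their median at -3.8 kcal/mol; -5.0 kcal/mol to -2.4 kcal/mol holds four in five; for any such step of a class not counted here: take 3.8 kcal/mol off its electronic reaction energy; margin 1.4 kcal/mol. -2.5 kcal/mol is the median correction of 83 counted steps of this one class; four in five of them lie from -2.8 kcal/mol to -2.0 kcal/mol; this step's own correction lies inside that range. The class's rule gives a further step's reaction energy with zero-point energy as its electronic reaction energy less 2.5 kcal/mol, give or take 0.5 kcal/mol, as far as that range reaches from the median; both margins are on the correction between the two kinds of energy, neither on the level's own error. On this step, by the count of molecules alone, 23.3 kcal/mol less 3.8 kcal/mol gives 19.5 kcal/mol, 1.1 kcal/mol from the computed 20.6 kcal/mol: inside the count's margin of 1.4 kcal/mol. With the class known, 23.3 kcal/mol less 2.5 kcal/mol comes to 20.8 kcal/mol, which leaves 0.2 kcal/mol to the computed 20.6 kcal/mol, inside the class's margin of 0.5 kcal/mol; here the class's rule comes nearer.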